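`CC(C)[C:9]#[N+:6][O-:4].C[C:5]#[C:8]Br>>CC(C)[c:9]1[n:6][o:4][c:8](Br)[c:5]1C`

`CC(C)[C:9]#[N+:6][O-:4].CS[C:8]#[C:5]C>>CS[c:8]1[o:4][n:6][c:9](C(C)C)[c:5]1C`

The two reactions shown share their class: either one, taken from left to right as drawn, is a 1,3-dipolar cycloaddition of a nitrile oxide to an alkyne.

The single change between the two drawings: the bromine atom on C8 in the bromo member is a methylthio group, joined through its sulfur, in the methylthio member. Left-hand side of each: two separate molecules. One is the nitrile oxide, with the chain C9, N6, O4 and an isopropyl group on C9. The other is an alkyne, C5 triple-bonded to C8, with a methyl group on C5 and the varied group on C8. Right-hand side of each: one molecule, with a ring of five atoms running C9, N6, O4, C8, C5 and back to C9. Two bonds are new there: C9-C5 and O4-C8. No bond breaks as drawn. C9-N6 and C5-C8, triple bonds on the left-hand side, drop to double bonds in the ring. The formal charges on N6 and O4 are gone. The varied group stands directly on an atom whose bonds change: on the left-hand side C8 is an alkyne carbon, on the right-hand side it is the ring carbon bonded to O4 and C5.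

The reaction energies compared are electronic ones, for the gas phase; which member has the lower, that is the more negative, reaction energy is said only for differences above 1.0 kcal/mol; the four numbers rest on the structures optimised at B3LYP-D3(BJ)/def2-SVP; one definition serves both members: right-hand side less left-hand side, taken between the separate, relaxed molecules of the two sides.

For the reaction energy at B3LYP/def2-SVP the calculation returns -73.8 kcal/mol for the bromo member and -70.6 kcal/mol for the methylthio member; the two differ by 3.2 kcal/mol, with the bromo member the lower.

At B3LYP-D3(BJ)/def2-SVP the bromo member shows a reaction energy of -81.5 kcal/mol, the methylthio member one of -78.6 kcal/mol; the two differ by 2.9 kcal/mol, with the bromo member the lower.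

Run the methylthio member's reaction forwards and the bromo member's backwards, on paper: the energy of that exchange is the methylthio member's reaction energy less the bromo member's.

From B3LYP/def2-SVP to B3LYP-D3(BJ)/def2-SVP, -7.7 kcal/mol is the shift of the bromo member's reaction energy and -8.0 kcal/mol that of the methylthio member's; the difference was +3.2 kcal/mol and becomes +2.9 kcal/mol: a change of 0.3 kcal/mol.

The count for this class covers 245 pairs built from 172 reactions: this change of level shifts a reaction energy by 6.4 kcal/mol and the difference within a pair by 0.4 kcal/mol, median sizes; in eight pairs out of ten the difference changes by at most 0.9 kcal/mol; for the 162 pairs that can be ranked at B3LYP/def2-SVP, the ranking at B3LYP-D3(BJ)/def2-SVP is the same in 144, reversed in none and too close to call in 18; this pair is one of the pairs counted for the class.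

For a pair of the class that was not counted, estimate the difference at B3LYP-D3(BJ)/def2-SVP by the one at B3LYP/def2-SVP; eight times out of ten the two lie within 0.9 kcal/mol; of the 162 ranked pairs the ranking survives in 144; single reaction energies are shifted at least twice as much, 6.4 kcal/mol against 0.4 kcal/mol in the median; agreement between the two settings is counted; the accuracy of either level is a separate matter.

For this pair the rule is off by 0.3 kcal/mol, a miss within the 0.9 kcal/mol that covers eight pairs in ten; and the bromo member keeps the lower reaction energy from B3LYP/def2-SVP to B3LYP-D3(BJ)/def2-SVP.

How often such an estimate holds was counted on some computed cases of the class; for further cases it may hold less often.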